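Which bonds have to change before `C=CC(O)C(=O)NC` can fall apart into `O=C=CO` and `C=CNC`? Read from the labelled reaction `C=[CH:7][CH:3](O)[C:6](=[O:2])[NH:4]C>>O[CH:3]=[C:6]=[O:2].C=[CH:7][NH:4]C`, the list is short. N4-C7 forms. C3-C7 breaks, and N4-C6 breaks. The vinyl carbon C7 leaves the carbinol carbon C3 and ends up on the amide nitrogen N4, while N4 gives up the carbonyl carbon C6. C3-C6, drawn single in the reactant, rises to a double bond in the ketene fragment. At the saddle point the atoms N4, C7, C3 and C6 make up a four-membered ring, and O2 stands outside that ring on C6.

What has to be fixed before any energy can be quoted? The convention comes in one sentence: unless something else is named, an energy here is an electronic energy at B3LYP-D3(BJ)/def2-SVP in the gas phase, and a barrier is counted from the minimum at the reactant end of the path. The saddle point and the minima on both sides of it were optimised at B3LYP-D3(BJ)/def2-SVP, and every other level enters as a single point on those structures.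

How high is the climb, and how does the number read under each of the other names? For this fragmentation, the barrier in electronic energy above the minimum at the reactant end of the path in the gas phase, always with the saddle point and the minima on both sides as optimised at B3LYP-D3(BJ)/def2-SVP, comes to 91.4 kcal/mol at B3LYP-D3(BJ)/def2-SVP, 92.4 kcal/mol at B3LYP/def2-SVP, 93.9 kcal/mol at M06-2X/def2-TZVP and 94.4 kcal/mol at ωB97M-V/def2-TZVP.

What do the two ends of the path say about the energy of the step as a whole? At the geometry's own level the products lie at a reaction energy of 39.8 kcal/mol in electronic energy between the minima at the two ends of the path at B3LYP-D3(BJ)/def2-SVP in the gas phase. With the dispersion term left off, the calculation has a reaction energy of 38.8 kcal/mol in electronic energy between the minima at the two ends of the path at B3LYP/def2-SVP//B3LYP-D3(BJ)/def2-SVP in the gas phase. Next in the row of levels stands a reaction energy of 40.8 kcal/mol in electronic energy between the minima at the two ends of the path at M06-2X/def2-TZVP//B3LYP-D3(BJ)/def2-SVP in the gas phase. The remaining level yields a reaction energy of 41.7 kcal/mol in electronic energy between the minima at the two ends of the path at ωB97M-V/def2-TZVP//B3LYP-D3(BJ)/def2-SVP in the gas phase.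

What, then, is the size of each shift in the barrier against the geometry's own level? On the dispersion term, at B3LYP-D3(BJ)/def2-SVP, in electronic energy, the D3(BJ) dispersion term moves the barrier, counted from the minimum at the reactant end of the path, by 1.0 kcal/mol, which counts as about the same. For the next level in the row, going from B3LYP-D3(BJ)/def2-SVP to M06-2X/def2-TZVP//B3LYP-D3(BJ)/def2-SVP, in electronic energy in the gas phase, raises the barrier, counted from the minimum at the reactant end of the path, by 2.5 kcal/mol. Finally, going from B3LYP-D3(BJ)/def2-SVP to ωB97M-V/def2-TZVP//B3LYP-D3(BJ)/def2-SVP, in electronic energy in the gas phase, raises the barrier, counted from the minimum at the reactant end of the path, by 3.0 kcal/mol.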